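Read the reactant `N[C:1](=[CH2:2])[N:5]([NH2:4])[NH2:6]` off the page. C1 is doubly bonded to the methylene carbon C2. It also carries an amino group that takes no part, and the nitrogen N5. N5 in turn bears two amino nitrogens, N4 and N6, and H4 is one of the hydrogens on N4. In the product `[H]/[N:4]=[N:5]/[C:1](N)([CH3:2])[NH2:6]` the picture is different at every one of these atoms. N6 sits on C1, the former H4 sits on C2, which is now a methyl carbon, and N4 and N5 are doubly bonded.

The bookkeeping is then quick. C1-N6 forms and N5-N6 breaks, which puts the amino group on the neighbouring atom. C2-H4 forms and N4-H4 breaks, which hands the hydrogen to the methylene end. N5-N4 rises to a double bond, and C1-C2 drops to a single bond. The six reacting atoms form a ring at the transition state.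

What would one expect from the drawings alone? The forecaster reasoned that the nitrogen-nitrogen single bond is weak to begin with and that lone-pair repulsion among the nitrogens gathered at N5 weakens it further. It reasoned that stretching this bond should cost little, so that N5-N6 would be long at the transition state while the new bond from N6 to C1 would still be poorly made. The forecaster pictured N6 bridging N5 and C1, and expected the breaking bond to be further along than the forming one. For the energy, the forecaster argued that the bonds made should outweigh the bonds given up, which should help the barrier. The forecaster also thought that shifting a hydrogen and a heavy group in one step should be costly.

Now the geometry. The saddle point shows lengths of 2.01 Å for C2-H4 and 1.77 Å for C1-N6 and 1.05 Å for N4-H4 and 2.00 Å for N5-N6 at the transition state. On the breaking nitrogen-nitrogen bond: the forecast of 1.95 Å for N5-N6 came out 0.05 Å too short, which counts as a hit. On the forming carbon-nitrogen bond: the forecast of 2.05 Å for C1-N6 came out 0.28 Å too long.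

How far has each bond come? A word on definitions: the charges are IAO charges and the bond orders are of Wiberg's kind, in the IAO basis, at B3LYP-D3(BJ)/def2-SVP on the data set's geometries. For the amino shift, N5-N6 stands at 54% of its change in bond order at the transition state, and C1-N6 stands at 49% of its change in bond order. On this pair: the blind forecast that N5-N6 would be further along than C1-N6 at the transition state does not hold: N5-N6 and C1-N6 are about equally far along at the transition state. The hydrogen is the other matter to ask about: N4-H4 stands at 17% of its change in bond order at the transition state, and C2-H4 stands at 12% of its change in bond order. The calculation finds that C1-N6 is further along than C2-H4 at the transition state, and that at the transition state, N4-H4 is less advanced than N5-N6. The two bonds that change order show an N5-N4 bond order of 1.46 at the transition state and a C1-C2 bond order of 1.38. Over the whole set, on average the four forming and breaking bonds stand at 33% of their change in bond order, and the saddle point is early. The calculation also gives a synchronicity of 0.62 at the transition state.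

Where does the charge sit while the hydrogen remains close to N4? The calculation puts -0.65 e on C2 at the transition state and 0.32 e on C1, with -0.50 e on N6.

That leaves the energies, and a convention is needed for them: what follows is electronic energy at B3LYP-D3/TZVP in the gas phase wherever nothing else is named, with each barrier counted from the reactant as the data set optimised it on its own. Bond orders and charges are ours, at B3LYP-D3(BJ)/def2-SVP on the geometries of the RGD1 data set; the energies are that set's own, at B3LYP-D3/TZVP; the set assigned the saddle point to this reaction with a trained classifier, and it reports no path followed from it at a DFT level. The calculation gives a 60.2 kcal/mol barrier in electronic energy at B3LYP-D3/TZVP in the gas phase (above the reactant as the data set optimised it on its own). On that number: the blind forecast of 38.0 kcal/mol for the barrier in electronic energy at B3LYP-D3/TZVP in the gas phase (above the reactant as the data set optimised it on its own) came out 22.2 kcal/mol too low. Setting the two sides against each other, the calculation gives a reaction energy of -19.2 kcal/mol in electronic energy at B3LYP-D3/TZVP in the gas phase (between the molecules of the two sides, each as the data set optimised it on its own). For the way back the calculation gives a 79.4 kcal/mol reverse barrier in electronic energy at B3LYP-D3/TZVP in the gas phase (above the product as the data set optimised it on its own).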